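The methyl member: `C[C:2]#[N+:9][C-:1](C)[C:8](C)=[O:5]>>C[c:2]1[n:9][c:1](C)[c:8](C)[o:5]1`

The (trimethylsilyl)methyl member: `C[Si](C)(C)C[C-:1]([N+:9]#[C:2]C)[C:8](C)=[O:5]>>C[Si](C)(C)C[c:1]1[n:9][c:2](C)[o:5][c:8]1C`

Each of the two reactions drawn here, read from left to right, is a ring closure of a C-acyl nitrile ylide to an oxazole.

The single change between the two structures is the group on C1: a methyl group in the methyl member, and in the (trimethylsilyl)methyl member a methylene carbon on C1 that carries a silicon atom with three methyl groups. The rest of the drawing is the same in both. Each starting molecule is an open chain. C2 carries a methyl group and is triple-bonded to N9, which bears the positive charge. N9 is bonded to C1, which bears the negative charge, and C1 is bonded to C8, the carbonyl carbon of an acetyl group, whose oxygen is O5.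

In both members one new bond forms, C2-O5, and it closes the ring. No bond breaks. C8-O5 drops to a single bond, C1-C8 rises to a double bond, and C2-N9 drops to a double bond. C1 is neither end of the new bond: it stands next to C8 and N9, and these two are the neighbours of O5 and C2. So the changed group sits across the ring from the new bond.

Each product is an oxazole, a five-membered ring of three carbons, one nitrogen and one oxygen. The ring from the methyl member carries three methyl groups; the ring from the (trimethylsilyl)methyl member carries two methyl groups and the (trimethylsilyl)methyl group.

Which barrier is the lower is said only for gaps over 1.0 kcal/mol; either member's barrier starts from the reactant at its lowest located minimum; the geometries come from the gas phase for both media; the numbers compared are electronic energies at B3LYP-D3(BJ)/def2-SVP.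

The methyl member comes to a barrier of 2.1 kcal/mol in the gas phase, the (trimethylsilyl)methyl member to one of 5.2 kcal/mol, a gap of 3.1 kcal/mol with the methyl member as the lower.

The barriers in a conductor-like polarizable continuum model of acetonitrile are 3.6 kcal/mol for the methyl member and 5.8 kcal/mol for the (trimethylsilyl)methyl member; the gap is 2.2 kcal/mol, and the lower barrier is the methyl member's.

With the change of medium the methyl member's barrier moves by +1.5 kcal/mol and the (trimethylsilyl)methyl member's by +0.6 kcal/mol; the gap between the two, counted as the (trimethylsilyl)methyl member's barrier less the methyl member's, changes from +3.1 kcal/mol to +2.2 kcal/mol, by 0.9 kcal/mol.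

Among 39 counted pairs that 40 reactions of the class form, 1.4 kcal/mol is the median size of a barrier's move and 0.5 kcal/mol that of a gap's; eight of ten gaps move by 1.1 kcal/mol or less; 22 of the pairs have a gap that is called in the gas phase: in the conductor-like model of acetonitrile the order is kept in 14 of these, turned round in none and too close to call in 8; this pair is among those counted.

For a further pair of this class, the gap in the gas phase carries over to the conductor-like model of acetonitrile as it is, within 1.1 kcal/mol in eight cases of ten; a barrier by itself moves by 1.4 kcal/mol in the median, at least twice as far as a gap (0.5 kcal/mol); these numbers are on the change of medium alone, not on how true the continuum model is.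

The gap of this pair moves by 0.9 kcal/mol, which lies within the 1.1 kcal/mol that covers eight cases of ten; the order of the two holds, with the methyl member the lower in the gas phase as in the conductor-like model of acetonitrile.

How often such an estimate holds was counted on some computed cases of the class; for further cases it may hold less often.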